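The bonds to make and break, with labels as in `Fc1c(F)c(F)c([C:10]([CH:3]=[C:7]=[O:1])=[O:2])c(F)c1F.C[C:5]#[CH:8]>>C[c:5]1[c:7](=[O:1])[cH:3][c:10](-c2c(F)c(F)c(F)c(F)c2F)[o:2][cH:8]1`: O2-C8 and C7-C5 have to be made, no bond is marked as breaking outright, and the others only change order. The step drawn here, read from left to right, is a [4+2] cycloaddition of an alpha-oxoketene with an alkyne to a 4H-pyran-4-one.

Take the partners in turn. The oxoketene is a chain of three carbons, C10, C3 and C7, with an oxygen at each end. C10 carries the carbonyl oxygen O2 and a pentafluorophenyl ring, whose five free ring positions all bear fluorine. C3 is the middle atom and has one hydrogen. C7 is the ketene carbon, double-bonded to C3 on one side and to O1 on the other. The four atoms O2, C10, C3 and C7 are the stretch that the alkyne has to bridge.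

The alkyne is propyne. C8 is its terminal carbon, with one hydrogen, and C5 is its internal carbon, with the methyl group. The two ends go to different partners: C8 bonds to the oxygen O2, and C5 bonds to the ketene carbon C7.

Inside the oxoketene, O2-C10 drops to a single bond and C3-C7 drops to a single bond, while C10-C3 rises to a double bond. The triple bond C8-C5 of the alkyne ends up as a double bond.

The new ring is six-membered, with O2 as its one oxygen and C7 as its ketone carbon, carrying O1. The methyl group on C5 stands next to that ketone carbon, and the pentafluorophenyl ring on C10 stands next to O2.

Gas phase, electronic energies, barriers from the separated molecules; the geometries come from B3LYP-D3(BJ)/def2-SVP. +7.8 kcal/mol: by so much this step's barrier moves from B3LYP-D3(BJ)/def2-SVP, 15.6 kcal/mol, to ωB97M-V/def2-TZVP, 23.4 kcal/mol. Its class, 127 steps computed alike, has a median of +7.4 kcal/mol for that change, with eight of ten from +6.1 kcal/mol to +8.2 kcal/mol: this step lies inside that span. What to allow for on a next step of this class computed alike: 1.3 kcal/mol around the barrier at B3LYP-D3(BJ)/def2-SVP with the class's median added, as in eight of ten or more of these steps. On this step itself 15.6 kcal/mol with the median added gives 23.0 kcal/mol, 0.4 kcal/mol from the 23.4 kcal/mol at ωB97M-V/def2-TZVP: within that allowance; taken as it is, the barrier at B3LYP-D3(BJ)/def2-SVP misses that at ωB97M-V/def2-TZVP by 7.8 kcal/mol; this step is itself among the 127 steps counted.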